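The bonds to be made and broken are read from the reaction `C[C:7]1=[C:9](c2cccc(Cl)c2)[N:1](C)[C:8](=[O:5])[C:4]1=O>>C[C:7](/[C:9](c1cccc(Cl)c1)=[N:1]/C)=[C:4]=O.[C-:8]#[O+:5]`. Two bonds break, N1-C8 and C8-C4, and both of them end at C8. No new connection appears between atoms that were apart: the other four changes concern atoms that are already joined. N1-C9 rises to a double bond. C7-C9 drops to a single bond. C4-C7 rises to a double bond. C8-O5, a double bond in the ring as drawn, is a triple bond in the small product.

The reactant is a five-membered ring of N1, C9, C7, C4 and C8, with carbonyl groups on the neighbouring carbons C4 and C8. C8 is the amide carbonyl carbon, joined to N1. N1 and C7 each carry a methyl group, and C9 carries the chlorophenyl group. All three substituents stay on their atoms in the product. Cutting both ring bonds at C8 releases that carbon with O5 as carbon monoxide, drawn with a formal negative charge on C8 and a formal positive charge on O5. The four remaining ring atoms are now an open chain, N1, C9, C7, C4. Read along that chain, N1 bears its methyl group and a double bond to C9, which makes an imine. C7 bears its methyl group and a double bond to C4, and C4 keeps its oxygen, which makes a ketene. N1 and C4 each gave up a bond to C8, and each is repaid with a second bond to its neighbour in the chain. One neutral molecule has become two neutral molecules, and the ring as drawn is gone.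

Each number in a solvent rests on single points at the gas-phase geometries, in electronic energy at B3LYP-D3(BJ)/def2-SVP, and is set against the gas phase; the barrier is counted from the minimum at the reactant end of the path; up to 0.5 kcal/mol counts as about the same. The calculation finds for this step a barrier of 50.3 kcal/mol in the gas phase. With the conductor-like model, acetonitrile raises the barrier by 4.9 kcal/mol; toluene raises it by 2.6 kcal/mol. With SMD, acetonitrile raises the barrier by 6.6 kcal/mol; toluene raises it by 4.5 kcal/mol. The two continuum models part most for toluene: SMD gives a barrier 1.9 kcal/mol higher than the conductor-like model. Charges are IAO charges. The labelled atoms are N1, C9, C7, C4 and C8 of the ring as drawn and O5, the oxygen on C8; N1-C8 and C8-C4 break, N1-C9 and C4-C7 rise to double bonds, C8-O5 rises to a triple bond, and C7-C9 drops to a single bond. At the transition state the labelled atoms bear about as much charge, signs aside, as at the reactant end of the path. In every 100 steps computed alike whose labelled atoms bear about as much charge, signs aside, at the transition state, acetonitrile in the conductor-like model lowers the barrier in 46, raises it in 18 and leaves it about the same in 36: this step belongs to the 18 with the higher barrier; in SMD acetonitrile raises this step's barrier.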